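I start from the drawing: `[CH:2]#[N+:5][NH-:4].C[C:3]#[C:6]c1cccc(C#N)c1>>C[c:3]1[cH:2][n:5][nH:4][c:6]1-c1cccc(C#N)c1`. I read the left side atom by atom. C2 carries one hydrogen and is triply bonded to N5, which bears the formal positive charge. N5 is joined to N4, which carries one hydrogen and the formal negative charge. On the other molecule, C3 carries a methyl group. C6 carries a benzene ring, and that ring bears a cyano group. C3 and C6 are joined by a triple bond.

Now the right side. I see two new bonds, C2-C3 and N4-C6. The product is a five-membered ring holding C2, C3, C6, N4 and N5. The methyl group stays on C3, the aryl ring stays on C6, and the two hydrogens stay on C2 and N4.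

As drawn, from left to right, this step is a 1,3-dipolar cycloaddition of a nitrile imine to an alkyne.

The saddle point between these two sides was located at B3LYP-D3(BJ)/def2-SVP, and the minima on both sides were optimised there as well. At that saddle point the reacting atoms form a ring of five atoms. Every other level I use here is a single point on those geometries. Three questions are open. What does each of the other levels do to the barrier? What barrier stands at each level? What is the energy of the whole step at each level?

I fix one convention for all that comes: unless the sentence names something else, read every energy as electronic energy at B3LYP-D3(BJ)/def2-SVP in the gas phase and every barrier as measured from the separated molecules.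

I take the shifts first, one level at a time, with the structures kept as they are. I begin with B3LYP-D3(BJ)/def2-TZVP. In electronic energy in the gas phase, the change from B3LYP-D3(BJ)/def2-SVP to B3LYP-D3(BJ)/def2-TZVP//B3LYP-D3(BJ)/def2-SVP raises the barrier, counted from the separated molecules, by 2.3 kcal/mol. Then comes M06-2X/6-311+G(d,p). In electronic energy in the gas phase, the change from B3LYP-D3(BJ)/def2-SVP to M06-2X/6-311+G(d,p)//B3LYP-D3(BJ)/def2-SVP raises the barrier, counted from the separated molecules, by 2.6 kcal/mol. I finish the shifts with M06-2X/def2-TZVP. In electronic energy in the gas phase, the change from B3LYP-D3(BJ)/def2-SVP to M06-2X/def2-TZVP//B3LYP-D3(BJ)/def2-SVP raises the barrier, counted from the separated molecules, by 4.7 kcal/mol.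

Now the barriers themselves, in the same order of levels. Keeping the structures of the saddle point and of the minima on both sides as B3LYP-D3(BJ)/def2-SVP gave them, the barrier in electronic energy above the separated molecules in the gas phase is 7.3 kcal/mol at B3LYP-D3(BJ)/def2-SVP, 9.6 kcal/mol at B3LYP-D3(BJ)/def2-TZVP, 9.9 kcal/mol at M06-2X/6-311+G(d,p) and 12.0 kcal/mol at M06-2X/def2-TZVP.

That leaves the whole step, from the two separate molecules to the ring. I keep the same order. I begin by writing down a reaction energy of -105.8 kcal/mol at B3LYP-D3(BJ)/def2-SVP in the gas phase, in electronic energy, between the separate, relaxed molecules of the two sides. Beside it I place a reaction energy of -97.7 kcal/mol at B3LYP-D3(BJ)/def2-TZVP//B3LYP-D3(BJ)/def2-SVP in the gas phase, in electronic energy, between the separate, relaxed molecules of the two sides. Then comes a reaction energy of -106.2 kcal/mol at M06-2X/6-311+G(d,p)//B3LYP-D3(BJ)/def2-SVP in the gas phase, in electronic energy, between the separate, relaxed molecules of the two sides. My list closes with a reaction energy of -103.7 kcal/mol at M06-2X/def2-TZVP//B3LYP-D3(BJ)/def2-SVP in the gas phase, in electronic energy, between the separate, relaxed molecules of the two sides.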